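How high is the barrier of this step, and how far does the number differ from one level of theory to another?

Let us start with the groups around the atoms that react, as the drawing shows them: `Cl/[C:2]([CH3:4])=[CH:9]/[CH:1]=[O:7]>>Cl[C:2](=[CH2:4])/[CH:9]=[CH:1]\[OH:7]`. On the left, C4 is a methyl carbon, and H4 is one of its three hydrogens. C4 is bonded to C2, which also carries the chlorine and is double-bonded to C9. C9 is joined to C1, and C1 holds the doubly bonded O7, an aldehyde group. C9 and C1 each carry one hydrogen of their own. The hydrogen that travels has C4 as its start and O7 as its end, with C2, C9 and C1 lying between them.

As drawn, from left to right, this step is a [1,5] sigmatropic shift of hydrogen from a methyl group, cis to the carbonyl group, to the oxygen of an enone or enal, giving a dienol.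

Now read what has to change. H4-C4 breaks and H4-O7 forms. C4-C2 rises to a double bond, which leaves C4 as a methylene end. C9-C1 rises to a double bond as well. C2-C9 drops to a single bond, and C1-O7 drops to a single bond, which leaves a hydroxyl group on C1. The chlorine stays on C2.

Two things stay open. What does it cost to carry H4 across from C4 to O7? And how far do that number, and the energy of the product against the reactant, differ from level to level?

The level is B3LYP-D3(BJ)/def2-SVP in the gas phase, the energies are given in electronic energy and a barrier is counted from the reactant at its lowest located minimum, unless something else is named. The saddle point and the minima on both sides were optimised at B3LYP-D3(BJ)/def2-SVP, and every other level below is a single point on those geometries. Take the levels in this order: the same functional with another basis set, then two other functionals, each with its own basis set.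

The geometry's own level gives a barrier of 27.5 kcal/mol at B3LYP-D3(BJ)/def2-SVP in the gas phase, in electronic energy, above the reactant at its lowest located minimum. The first single point gives a barrier of 30.8 kcal/mol at B3LYP-D3(BJ)/6-31G(d)//B3LYP-D3(BJ)/def2-SVP in the gas phase, in electronic energy, above the reactant at its lowest located minimum. Then comes a barrier of 29.2 kcal/mol at M06-2X/6-311+G(d,p)//B3LYP-D3(BJ)/def2-SVP in the gas phase, in electronic energy, above the reactant at its lowest located minimum. The remaining single point gives a barrier of 29.5 kcal/mol at ωB97M-V/def2-TZVP//B3LYP-D3(BJ)/def2-SVP in the gas phase, in electronic energy, above the reactant at its lowest located minimum.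

For the two ends of the path, the starting entry is a reaction energy of 8.5 kcal/mol at B3LYP-D3(BJ)/def2-SVP in the gas phase, in electronic energy, between the reactant and the product, each at its lowest located minimum. The first single point gives a reaction energy of 13.8 kcal/mol at B3LYP-D3(BJ)/6-31G(d)//B3LYP-D3(BJ)/def2-SVP in the gas phase, in electronic energy, between the reactant and the product, each at its lowest located minimum. Next stands a reaction energy of 7.4 kcal/mol at M06-2X/6-311+G(d,p)//B3LYP-D3(BJ)/def2-SVP in the gas phase, in electronic energy, between the reactant and the product, each at its lowest located minimum. Then comes a reaction energy of 8.7 kcal/mol at ωB97M-V/def2-TZVP//B3LYP-D3(BJ)/def2-SVP in the gas phase, in electronic energy, between the reactant and the product, each at its lowest located minimum.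

Now set each single point against the geometry's own level, in the same order. Going from B3LYP-D3(BJ)/def2-SVP to B3LYP-D3(BJ)/6-31G(d)//B3LYP-D3(BJ)/def2-SVP, in electronic energy in the gas phase, raises the barrier, counted from the reactant at its lowest located minimum, by 3.3 kcal/mol. Next, going from B3LYP-D3(BJ)/def2-SVP to M06-2X/6-311+G(d,p)//B3LYP-D3(BJ)/def2-SVP, in electronic energy in the gas phase, raises the barrier, counted from the reactant at its lowest located minimum, by 1.7 kcal/mol. Finally, going from B3LYP-D3(BJ)/def2-SVP to ωB97M-V/def2-TZVP//B3LYP-D3(BJ)/def2-SVP, in electronic energy in the gas phase, raises the barrier, counted from the reactant at its lowest located minimum, by 2.0 kcal/mol.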